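`COC(=O)[C:2]1=[N:9][C@H:5](C)[CH2:8]1`

Same in both reactions: a four-membered ring holding one nitrogen, with a methyl group on the saturated carbon next to that nitrogen. Going round the ring, the atoms are C2, N9, C5, C8 and back to C2. The ring opens: C8-C5 breaks, C8-C2 rises to a double bond, N9-C5 rises to a double bond, and C2-N9 drops to a single bond. The open product carries a methylene end at C8, and C5 keeps its methyl group.

The one difference is the group on C2: methoxycarbonyl in `COC(=O)C1=N[C@H](C)C1`, pentafluorophenyl in `C[C@@H]1CC(c2c(F)c(F)c(F)c(F)c2F)=N1`. Written out with labels, the two reactions are `COC(=O)[C:2]1=[N:9][C@H:5](C)[CH2:8]1>>COC(=O)[C:2](/[N:9]=[CH:5]/C)=[CH2:8]` and `C[C@@H:5]1[CH2:8][C:2](c2c(F)c(F)c(F)c(F)c2F)=[N:9]1>>C/[CH:5]=[N:9]/[C:2](c1c(F)c(F)c(F)c(F)c1F)=[CH2:8]`. That puts the changed group directly on a reacting atom. Both ring bonds at C2 change their order, and C2 is joined to C8, one end of the bond that breaks. The group's own bonds stay out of the change.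

Open questions for later me: how high is the barrier with each group, what does the breaking bond look like at each saddle point, and where does each step end?

Barrier comes first, with the convention for everything below: unless something else is named, an energy here is an electronic energy at ωB97M-V/def2-TZVP on geometries from B3LYP-D3(BJ)/def2-SVP in the gas phase, and a barrier is counted from the reactant at its lowest located minimum. Swapping the group on C2, going from the pentafluorophenyl member to the methoxycarbonyl member lowers the barrier in electronic energy above the reactant at its lowest located minimum at ωB97M-V/def2-TZVP//B3LYP-D3(BJ)/def2-SVP in the gas phase by 1.4 kcal/mol, from 35.0 kcal/mol to 33.6 kcal/mol.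

Now the saddle points. C8-C5 is the one bond that breaks as drawn, and the changed group stands next to its C8 end. How long is that bond in each member? In the optimised structures, C8-C5 at the transition state of the pentafluorophenyl member, 2.11 Å, and that bond at the transition state of the methoxycarbonyl member, 2.10 Å, are about the same.

Next, how far along the path does each saddle point stand? A note on the scheme for that question: the bond orders are of Wiberg's kind, in the IAO basis, at B3LYP-D3(BJ)/def2-SVP. Placing the two structures on their paths, the transition state is central in both members.

Then the end of the step: how do the open chains sit against their rings? For the two open products, the reaction energy in electronic energy between the separate, relaxed molecules of the two sides at ωB97M-V/def2-TZVP//B3LYP-D3(BJ)/def2-SVP in the gas phase for the methoxycarbonyl member, -4.9 kcal/mol, is lower than that for the pentafluorophenyl member, -2.2 kcal/mol.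

One more look at the two barriers, this time from the geometry calculation alone. There, the barrier in electronic energy above the reactant at its lowest located minimum at B3LYP-D3(BJ)/def2-SVP in the gas phase for the pentafluorophenyl member, 32.6 kcal/mol, is higher than that for the methoxycarbonyl member, 30.8 kcal/mol.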